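`C[CH:9]=[CH2:5].C[CH:4](O)[NH2:6]`

Student: Which bonds change when propene meets this amino alcohol, and how far is the barrier of that step corrected?

Tutor: Begin with the ring of atoms in which the bonds change: at the saddle point six reacting atoms, C9, C5, H6, N6, C4 and H4, form it, and the reaction as drawn carries the labels of all but the hydrogens, which are named for the atoms they start on: `C[CH:9]=[CH2:5].C[CH:4](O)[NH2:6]>>[H]/[N:6]=[C:4](/C)O.C[CH2:9][CH3:5]`. Sorted by what happens to the bonds, this step stands with steps that start from two molecules, from a public data set, recomputed at one level, in which likewise two carbon-hydrogen bonds form, a carbon-hydrogen bond breaks, a hydrogen-nitrogen bond breaks, a carbon-nitrogen single bond becomes a double bond and a carbon-carbon double bond becomes a single bond. In the steps of one class the same bonds change and the same ones share an atom; the members have at most 10 non-hydrogen atoms.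

Take the two molecules in turn. The first is propene, `[CH2:5]=[CH:9]C`, an uncharged alkene. Its double bond joins C9, which carries the methyl group, to C5, the methylene end. The second is the uncharged amino alcohol `C[CH:4]([NH2:6])O`. Its carbon C4 carries four groups: a methyl group, a hydroxyl group, the hydrogen H4 and the amino nitrogen N6. That nitrogen carries two hydrogens, H6 and one more.

Now the changes, bond by bond. On the carbon side of the amino alcohol, the H4-C4 bond breaks and the C9-H4 bond forms. On the nitrogen side, the H6-N6 bond breaks and the C5-H6 bond forms. C4-N6 rises to a double bond, and C9-C5 drops to a single bond.

Two products stand on the right. In propane, `C[CH2:9][CH3:5]`, C9 now bears the former H4 and C5 now bears the former H6. In `[H]/[N:6]=[C:4](/C)O`, the new feature is the double bond between C4 and N6, and N6 now bears a single hydrogen.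

The two barriers told here count from the separated molecules; in this class two molecules meet at the saddle point; all at B3LYP-D3(BJ)/def2-SVP, geometries and harmonic frequencies too, as ideal gases at 298.15 K and 1 atm each. To the electronic barrier are added the changes in zero-point energy and thermal enthalpy and the entropy term, which is minus the temperature times the change in entropy. +8.8 kcal/mol: that is the correction of this step, whose barrier is 33.9 kcal/mol in electronic energy and 42.7 kcal/mol in free energy. By itself the entropy term is +12.8 kcal/mol: two molecules that moved freely are one unit at the saddle point, and that motion is now vibration. 51 steps counted for the class: a median correction of +8.4 kcal/mol, four in five between +7.5 kcal/mol and +9.2 kcal/mol; this step's correction lies inside that range. For a further step of the class: its electronic barrier plus 8.4 kcal/mol, margin 0.9 kcal/mol: enough in at least four of five counted steps. This step's own sum, 42.3 kcal/mol, misses the computed 42.7 kcal/mol by 0.4 kcal/mol: inside the margin. This step's electronic barrier is better taken from ωB97M-V/def2-TZVP, which on the same geometries gives 44.9 kcal/mol.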